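A: The bonds to settle in `FC(F)(F)O/[CH:1]=[CH:9]/[O:5][CH2:8][CH:6]=[CH2:4]>>FC(F)(F)O[C@H:1]([CH2:4][CH:6]=[CH2:8])[CH:9]=[O:5]` are these two: C1-C4 forms and O5-C8 breaks.

B: Where do those four atoms sit in the starting structure?

A: Read along the chain. C1 carries a hydrogen and the trifluoromethoxy group, and it is double-bonded to C9. C9 carries O5, O5 carries the methylene carbon C8, C8 is joined to C6, and C6 is double-bonded to the terminal methylene carbon C4.

B: So C1 and C4 are the two ends of one open chain of six atoms, with O5 in its interior.

A: Yes. As drawn, the two ends share no bond, and O5-C8 is the one single bond of the chain that is gone from the product.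

B: What do the other bonds of the chain do?

A: C9-O5 rises to a double bond, and C8-C6 rises to a double bond. C1-C9 drops to a single bond, and C6-C4 drops to a single bond.

B: What does that leave us with?

A: The product `[CH2:8]=[CH:6][CH2:4][C@H:1]([CH:9]=[O:5])OC(F)(F)F`. The aldehyde group is C9 and O5, the vinyl group is C6 and C8, and C4 is now a methylene carbon between C1 and C6. C1 carries four different groups: a hydrogen, the trifluoromethoxy group, C4 and C9. It is a stereocentre, drawn with one configuration.

B: Does the trifluoromethoxy group take part?

A: It stays on C1 in both structures, and none of the bonds that change lies inside it.

B: What shape does the saddle point take?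

A: At the saddle point the reacting atoms C1, C9, O5, C8, C6 and C4 form a ring of six atoms, a chair.

B: Each number in a solvent rests on single points at the gas-phase geometries, in electronic energy at B3LYP-D3(BJ)/def2-SVP, and is set against the gas phase; the barrier is counted from the minimum at the reactant end of the path; up to 0.5 kcal/mol counts as about the same.

A: The calculation finds a barrier of 24.1 kcal/mol in the gas phase.

B: None of the four media moves the barrier by more than 0.5 kcal/mol: acetonitrile down 0.4 in the conductor-like model and down 0.4 in SMD, toluene down 0.2 and down 0.3: all four count as about the same as in the gas phase.

A: The charges are IAO charges.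

B: The labelled atoms are C1, C9, O5, C8, C6 and C4: at them C1-C4 forms, O5-C8 breaks, C9-O5 and C8-C6 rise to double bonds, and C1-C9 and C6-C4 drop to single bonds.

A: The labelled atoms bear 0.16 e more charge, whatever its sign, at the transition state than at the reactant end of the path.

B: Of every 100 of the 2,962 steps computed alike whose labelled atoms bear over 0.10 e more charge, signs aside, at the transition state, acetonitrile in the conductor-like model lowers the barrier in 71, leaves it about the same in 20 and raises it in 9: this step is one of the 20 with about the same barrier; in SMD acetonitrile leaves this step's barrier about the same.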